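A methoxy group, a methyl group and a carbonyl oxygen sit on the reacting carbons of this reaction: `CO[C@H:8]1[C:9](=O)[CH:5]=[C:6]1C>>CO/[CH:8]=[C:6](/C)[CH:5]=[C:9]=O`. The step drawn here, read from left to right, is an electrocyclic ring opening of a cyclobutenone to a vinylketene. What do you have on the left? Go round the four-membered ring: C8, C9, C5, C6, and back to C8. C8 is a stereocentre, and it bears the methoxy group and one hydrogen. C9 is the carbonyl carbon, with its oxygen outside the ring. C5 bears one hydrogen, C6 bears the methyl group, and the ring's one carbon-carbon double bond joins these two atoms. The carbonyl carbon C9 and the methoxy-bearing carbon C8 are neighbours in the ring, linked by a single bond. Which bond breaks? That one: C9-C8 breaks, and the ring opens. What happens to the three ring bonds that remain? C5-C6 drops to a single bond, while C9-C5 and C6-C8 each rise to a double bond. Note that no new bond joins two atoms that were apart, and the methoxy group, the methyl group and the carbonyl oxygen stay on the carbons that bore them. What is new on the right? You now have an open chain with two new double bonds. C9 is the central carbon of a ketene, doubly bonded to both its oxygen and C5. C8 has lost its stereocentre, and the methoxy group and the methyl group are drawn trans across the new C6-C8 double bond. Electronic energies in the gas phase, barriers from the reactant at its lowest located minimum; both levels on geometries from B3LYP-D3(BJ)/def2-SVP. From B3LYP-D3(BJ)/def2-SVP to ωB97M-V/def2-TZVP this step's barrier goes from 35.8 kcal/mol to 38.4 kcal/mol: by +2.6 kcal/mol. The class's own record, 578 steps computed alike: a median move of +3.4 kcal/mol, eight of ten from +2.4 kcal/mol to +4.4 kcal/mol: this step lies inside that span. What to allow for on a next step of this class computed alike: 1.0 kcal/mol around the barrier at B3LYP-D3(BJ)/def2-SVP with the class's median added, as in eight of ten or more of these steps. For this step too the sum came within the allowance: 39.2 kcal/mol, 0.8 kcal/mol from its barrier at ωB97M-V/def2-TZVP.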